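`O=[C:6]=[CH2:7].CC(C)(C(F)(F)F)[C:5]#[CH:2]`

Which bonds have to be made and which broken among C7, C6, C5 and C2 in `O=[C:6]=[CH2:7].CC(C)(C(F)(F)F)[C:5]#[CH:2]>>CC(C)(C(F)(F)F)[C:5]1=[CH:2][CH2:7][C:6]1=O`? Two bonds form, C7-C2 and C6-C5, and none breaks.

The step drawn here, read from left to right, is a [2+2] cycloaddition of a ketene with an alkyne to a cyclobutenone.

What does each molecule bring to the reacting atoms? In the ketene, C6 carries the oxygen by a double bond and is double-bonded to C7, a methylene end with two hydrogens. In the alkyne, C5 and C2 share the triple bond. C2 carries one hydrogen, and C5 carries a carbon that bears two methyl groups and a trifluoromethyl group.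

Which end of the ketene joins which end of the alkyne? The methylene end C7 joins C2, the carbon with the hydrogen. The carbonyl carbon C6 joins C5, the carbon with the substituent.

What becomes of the multiple bonds between these atoms? C7-C6 drops to a single bond. C5-C2, triple in the alkyne, is drawn double in the product.

Each barrier stands above the separated molecules; nothing was optimised in a solvent model: the gas-phase geometries are kept, and the energy in such a model is computed on them as they are; barriers are told in electronic energy, at B3LYP-D3(BJ)/def2-SVP.

In the gas phase this step's barrier is 22.8 kcal/mol; in a conductor-like polarizable continuum model of acetonitrile it is 22.1 kcal/mol, a shift of -0.7 kcal/mol with the change of medium.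

Looking at all 80 counted steps of this class, the shift of the barrier has -1.7 kcal/mol as its median and -3.2 kcal/mol to -0.4 kcal/mol as the span of eight in ten; this step is one of the counted; it lies within that span.

Should a further step of the class come up, the class's rule gives that step's barrier in the conductor-like model of acetonitrile as the one in the gas phase less 1.7 kcal/mol, the margin being 1.5 kcal/mol, the farthest that the span runs from its median; the margin is as wide as the shift scatters in the class and says nothing of a model's accuracy; the margin of this class is larger than half of its median shift (1.5 kcal/mol against 1.7 kcal/mol): in eight of ten counted steps the barrier shifts the same way, by -3.2 kcal/mol at one end and -0.4 kcal/mol at the other.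

With this step's own numbers the rule reads 22.8 kcal/mol less 1.7 kcal/mol, or 21.1 kcal/mol, while the conductor-like model of acetonitrile gives 22.1 kcal/mol, a distance of 1.0 kcal/mol, inside the margin; without the 1.7 kcal/mol of the rule the gap is 0.7 kcal/mol, the smaller of the two: here the 1.7 kcal/mol takes the estimate further off.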